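Shown `C1C[c:6]2c([C@@H](N1)c1ccc(S(=O)(=O)N)cc1)cc[c:9](OCC)[cH:3]2.[CH3:5]>>[C@H:3]1([C:9](OCC)=CC=C2[C:6]1CCN[C@H]2c1ccc(cc1)S(=O)(=O)N)[CH3:5]`, the forecaster thought of a methyl radical attacking C3. The change drawn is an addition of a small carbon radical to a ring carbon of a six-membered aromatic ring. In the reactant, C3 bears a hydrogen and lies between C9 and C6, and C9 carries the ethoxy group. In the product, C3 is bonded to C5, C6-C3 and C9-C3 are drawn as single bonds, and C6 is drawn as the radical centre.

The forecaster reasoned that methyl is a nearly neutral, slightly nucleophilic radical. It reasoned from additions of this kind to simple benzene rings. The ethoxy group should make the ring more electron-rich, but oxygen donation should give little polar help to a radical of this kind. That group should also stabilise the developing spin at C9 to a small degree. The alkyl substituent at C6 should likewise offer slight stabilisation of the spin on its carbon, and the forecaster mistakenly counted on a para substituent to add a little more, though the carbon para to C3 bears only a hydrogen. The two groups flanking C3 should exact a small penalty, since the methyl radical would approach almost perpendicular to the ring plane. The remote sulfonamide-bearing aryl ring should matter little. The forecaster concluded that these effects would roughly cancel, leaving a barrier close to that of benzene. It expected an early transition state, since the step should release energy and the barrier should be low. The forming C3-C5 bond should therefore remain long, with C3 only beginning to pyramidalise and the methyl group only slightly bent.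

Barriers start from the separated molecules, in gas-phase electronic energy. The neural network potential OrbMol v2 supplied both energies and geometries.

What is the barrier? The computation returns a 6.0 kcal/mol barrier. The blind forecast of 8.5 kcal/mol for the barrier turned out 2.5 kcal/mol too high. The step as a whole comes with a reaction energy of -20.9 kcal/mol between the isolated, relaxed molecules of both sides. A single initial conformer underlies the barrier.

What of the geometry? C6-C3 and C9-C3 are the ring bonds to ask about. The optimised structures show C6-C3 of length 1.39 Å at the path's start and a C9-C3 distance of 1.39 Å at the path's reactant end. The methyl group in the product brings a C3-C5 distance of 1.54 Å in the path's last minimum, beside C6-C3 at 1.51 Å at the end of the path and a C9-C3 distance of 1.50 Å at the product end. The structure between the two sides has C6-C3 of length 1.41 Å at the transition state and a C9-C3 distance of 1.41 Å at the saddle point. The bond to the methyl carbon comes with C3-C5 at 2.21 Å at the saddle. The forecast of 2.29 Å for C3-C5 turned out 0.08 Å too long. The potential approximates ωB97M-V in def2-TZVPD. A correction fitted to DFT on steps of this kind raised the energy of the separated reactants by four tenths of a kcal/mol.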